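Two bonds to make and none to break outright in `CCC[C:8]#[N+:4][S-:6].CC(C)(C)[C:5]#[CH:3]>>CCC[c:8]1[n:4][s:6][cH:3][c:5]1C(C)(C)C`: C8-C5 and S6-C3 are the new ones. The step drawn here, read from left to right, is a 1,3-dipolar cycloaddition of a nitrile sulfide to an alkyne.

Start with the nitrile sulfide. It is a chain of three heavy atoms, C8, N4 and S6, with a triple bond joining C8 to N4 and a single bond joining N4 to S6. N4 carries the formal plus charge. S6, at one end of the chain, carries the formal minus charge and bears nothing else. C8, at the other end, bears a straight propyl chain, attached through its methylene end. The two formal charges cancel, so the molecule is neutral overall.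

The partner is a terminal alkyne, with C5 and C3 sharing a triple bond. C5 bears a tert-butyl group, attached through its quaternary carbon, and C3 bears one hydrogen.

The pairing as drawn joins the carbon with the propyl chain to the carbon with the tert-butyl group through C8-C5, and it joins the sulfur end to the carbon with the hydrogen through S6-C3. Two drawn bonds change without breaking: C8-N4 starts as a triple bond and ends as a ring bond, and C5-C3 does likewise. No atom leaves and nothing is added, so the product holds every atom of both reactants.

What is new in the product is a five-membered ring of C8, N4, S6, C3 and C5, with no formal charges left, and S6 now has two ring neighbours, N4 and C3.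

On geometries from B3LYP-D3(BJ)/def2-SVP throughout: electronic energies in the gas phase, with barriers from the separated molecules. At M06-2X/def2-TZVP this step's barrier is 18.4 kcal/mol, at ωB97M-V/def2-TZVP 16.4 kcal/mol: a move by -2.0 kcal/mol. Its class, 298 steps computed alike, has a median of -1.8 kcal/mol for that change, with eight of ten from -2.5 kcal/mol to -1.2 kcal/mol: this step lies inside that span. A next step of this class computed alike: its barrier at M06-2X/def2-TZVP plus the class's median, give or take 0.7 kcal/mol, is what to expect at ωB97M-V/def2-TZVP: it held in eight of ten or more of these steps. For this step the sum is 16.6 kcal/mol and the barrier at ωB97M-V/def2-TZVP 16.4 kcal/mol: 0.2 kcal/mol apart, within the allowance.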